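`[N-:2]=[N+:1]=[O:3].C=CCN1C(=O)[CH:7]=[CH:8]C1=O`

Let us draw the ring on the board: O3, N1, N2, C8, C7, and back to O3. Those five atoms are where everything happens. Three of them come from the small linear partner, `[N-:2]=[N+:1]=[O:3]`, in which N1 is the middle atom and carries the formal positive charge, with N2 and O3 at the two ends. The other two atoms come from `C=CCN1C(=O)[CH:7]=[CH:8]C1=O`. There C7 and C8 are the two carbons of the double bond inside the imide ring, and each of them has a carbonyl group as its neighbour. The allyl group on the imide nitrogen has a double bond of its own, but it carries no label, and we leave it alone.

Now the product, `C=CCN1C(=O)[C@H:7]2[O:3][N:1]=[N:2][C@H:8]2C1=O`. O3-C7 forms and N2-C8 forms, so a new five-membered ring is fused onto the imide ring along the bond that joins C7 to C8. C7-C8 drops to a single bond, and so does N1-O3. In the drawing, N1 and N2 remain joined by a double bond, and O3 is now held by N1 on one side and C7 on the other.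

What do we want to know? How do the atoms stand where the bond changes begin, and what is the energy there? Where on the path does the transition state lie? How high is it? And do the changes come in one go, or in separate episodes?

We need two conventions. For the energies, barriers are counted from the complex of the two partners; unless something else is named they are given in electronic energy, in the gas phase, at B3LYP-D3(BJ)/def2-SVP. For the bonding, the bond orders are of Wiberg's kind, in the IAO basis and the charges are IAO charges.

We start at the reactant end and look at the two gaps that must close, from O3 to C7 and from N2 to C8. In the calculation, 2% into the stretch of the path in which the bonds change, the electronic energy at B3LYP-D3(BJ)/def2-SVP in the gas phase stands at 13.2 kcal/mol above the complex of the two partners; O3-C7 is 2.44 Å long (bond order 0.05), N2-C8 is 2.46 Å long (0.05).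

Next we ask for the top. On the computed path, the transition state comes at 49% of the stretch of the path in which the bonds change. As for its character, judged by how far the bond changes have come, the transition state is central.

How high is that top? The path's own answer is a barrier in electronic energy above the complex of the two partners at B3LYP-D3(BJ)/def2-SVP in the gas phase that comes to 29.1 kcal/mol. A single-point energy on the same geometries yields a barrier in electronic energy above the complex of the two partners at ωB97M-V/def2-TZVP//B3LYP-D3(BJ)/def2-SVP in the gas phase that comes to 32.2 kcal/mol.

Then the question of episodes. The calculation finds that along the path the bonds change in one stage. For each of the two new bonds we can also mark its own midpoint: O3-C7 is half changed at 58% of the stretch of the path in which the bonds change, and N2-C8 is half changed at 51% of that stretch.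

Finally we walk on past the top, toward the product end, and look once again at the same two contacts and at the energy that goes with them. There, 78% into the stretch of the path in which the bonds change, the electronic energy at B3LYP-D3(BJ)/def2-SVP in the gas phase stands at 18.7 kcal/mol above the complex of the two partners; O3-C7 is 1.76 Å long (bond order 0.68), N2-C8 is 1.69 Å long (0.80).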